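`Fc1c[c:3]2c(cc1-c1cccc(Cl)c1)[c:4]([C:1](=[O:10])[O-:9])[n:2][o:8]2`

Student: How can one saddle point have several numbers quoted as its barrier?

Tutor: Begin with the bonds C1-C4 and N2-O8 in this step: `Fc1c[c:3]2c(cc1-c1cccc(Cl)c1)[c:4]([C:1](=[O:10])[O-:9])[n:2][o:8]2>>[O:10]=[C:1]=[O:9].Fc1c[c:3]([O-:8])c([C:4]#[N:2])cc1-c1cccc(Cl)c1`. Both break, and the drawing shows no new bond between atoms that started apart. As drawn, from left to right, this step is a Kemp decarboxylation, in which a 1,2-benzisoxazole-3-carboxylate loses carbon dioxide as the N-O bond breaks, drawn as one step.

Now read the two sides. The reactant has a five-membered ring fused to a benzene ring, and the benzene ring carries a fluorine and a chlorophenyl group. The five-membered ring holds C3, C4, N2 and O8, and the carboxylate carbon C1 hangs on C4. The negative charge is drawn on O9. On the right stand carbon dioxide and an anion with the charge drawn on O8, which stays attached to C3, while C4 and N2 end up as the cyano group. O9-C1 rises to a double bond.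

Several things are open. How high is the saddle point between these two ends? From what starting point is that height counted? How far does the figure move when the method for the energy changes on the same geometries, and when the medium changes? And where does the step end?

For a height we need a convention: what follows is electronic energy at ωB97M-V/def2-TZVP on geometries from B3LYP-D3(BJ)/ma-def2-SVP (with p functions on hydrogen) in a conductor-like polarizable continuum model of acetonitrile, with each barrier counted from the reactant at its lowest located minimum, wherever nothing else is named; the geometries were optimised in that medium too. On that footing the step has a barrier of 26.4 kcal/mol at ωB97M-V/def2-TZVP//B3LYP-D3(BJ)/ma-def2-SVP (with p functions on hydrogen) in a conductor-like polarizable continuum model of acetonitrile, in electronic energy, above the reactant at its lowest located minimum.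

Student: And the starting point?

Tutor: The left side of the arrow holds one anion, `O=C([O-])c1noc2cc(F)c(-c3cccc(Cl)c3)cc12`, with no partner. The minimum at the reactant end of the path is a starting point of its own, and the count from there comes to a barrier of 26.4 kcal/mol at ωB97M-V/def2-TZVP//B3LYP-D3(BJ)/ma-def2-SVP (with p functions on hydrogen) in a conductor-like polarizable continuum model of acetonitrile, in electronic energy, above the minimum at the reactant end of the path.

Student: What about the method?

Tutor: Keep the structures fixed and change only the way the energy is worked out. In the calculation, the barrier in electronic energy above the reactant at its lowest located minimum in a conductor-like polarizable continuum model of acetonitrile, always with the saddle point and the minima on both sides as optimised at B3LYP-D3(BJ)/ma-def2-SVP (with p functions on hydrogen), comes to 18.7 kcal/mol at B3LYP-D3(BJ)/ma-def2-SVP (with p functions on hydrogen), 22.7 kcal/mol at PBE0-D3(BJ)/def2-TZVP, 25.1 kcal/mol at ωB97X-D/def2-TZVP and 26.4 kcal/mol at ωB97M-V/def2-TZVP.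

The medium comes last, again on fixed geometries. Going from the gas phase to a conductor-like polarizable continuum model of dichloromethane at B3LYP-D3(BJ)/ma-def2-SVP (with p functions on hydrogen), both on the geometries optimised in a conductor-like polarizable continuum model of acetonitrile, in electronic energy, raises the barrier, counted from the reactant at its lowest located minimum, by 12.0 kcal/mol. Next, going from the gas phase to a conductor-like polarizable continuum model of acetonitrile at B3LYP-D3(BJ)/ma-def2-SVP (with p functions on hydrogen), both on the geometries optimised in a conductor-like polarizable continuum model of acetonitrile, in electronic energy, raises the barrier, counted from the reactant at its lowest located minimum, by 13.3 kcal/mol. Finally, going from the gas phase to a conductor-like polarizable continuum model of water at B3LYP-D3(BJ)/ma-def2-SVP (with p functions on hydrogen), both on the geometries optimised in a conductor-like polarizable continuum model of acetonitrile, in electronic energy, raises the barrier, counted from the reactant at its lowest located minimum, by 13.6 kcal/mol.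

That leaves the far end of the path. The step has a -26.7 kcal/mol reaction energy at B3LYP-D3(BJ)/ma-def2-SVP (with p functions on hydrogen) in a conductor-like polarizable continuum model of acetonitrile, in electronic energy, between the minima at the two ends of the path. It also has a -27.9 kcal/mol reaction energy at ωB97M-V/def2-TZVP//B3LYP-D3(BJ)/ma-def2-SVP (with p functions on hydrogen) in a conductor-like polarizable continuum model of acetonitrile, in electronic energy, between the minima at the two ends of the path.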